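`[N-:2]=[N+:4]=[O:9].CC(C)(C)[CH:7]=[CH2:6]>>CC(C)(C)[C@H:7]1[N:2]=[N:4][O:9][CH2:6]1`

`[N-:2]=[N+:4]=[O:9].CC(=O)N[CH:7]=[CH2:6]>>CC(=O)N[C@@H:7]1[N:2]=[N:4][O:9][CH2:6]1`

As drawn, from left to right, either reaction is a 1,3-dipolar cycloaddition of nitrous oxide to an alkene.

One thing differs between the two drawings: the group on C7 is a tert-butyl group in the tert-butyl member and an acetamido group in the acetamido member. In the tert-butyl member, C7 is joined to a carbon bearing three methyl groups. In the acetamido member, C7 is joined to an amide nitrogen, which bears one hydrogen and an acetyl group. Nitrous oxide is the partner in both, a chain of N2, N4 and O9 with a formal negative charge on N2 and a formal positive charge on N4. The alkene has a plain methylene end, C6, and C7 bears one hydrogen. In both members, two bonds form, O9-C6 and N2-C7, while O9-N4 and C6-C7 each drop to a single bond. The varied group sits directly on C7, an atom that gains a bond. Each product is an uncharged five-membered ring of C6, C7, N2, N4 and O9, with a double bond between N2 and N4.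

At 1.0 kcal/mol or less a gap counts as too close to call; every barrier below is an electronic energy at B3LYP-D3(BJ)/def2-SVP; either member's barrier starts from the separated molecules; the energies in both media rest on the geometries optimised in the gas phase.

In the gas phase the calculation gives 23.6 kcal/mol for the tert-butyl member and 28.3 kcal/mol for the acetamido member; the tert-butyl member's is the lower by 4.7 kcal/mol.

In a conductor-like polarizable continuum model of toluene one finds a barrier of 23.8 kcal/mol for the tert-butyl member and of 28.4 kcal/mol for the acetamido member, a gap of 4.6 kcal/mol with the tert-butyl member as the lower.

The change from the gas phase to the conductor-like model of toluene moves the tert-butyl member's barrier by +0.2 kcal/mol and the acetamido member's by +0.1 kcal/mol; the acetamido member's barrier less the tert-butyl member's makes a gap of +4.7 kcal/mol before the change and of +4.6 kcal/mol after, a move of 0.1 kcal/mol.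

With 268 pairs of 236 reactions of this class counted, by size, the median move is 0.3 kcal/mol for a barrier and 0.2 kcal/mol for a gap, and eight gaps of ten move by 0.5 kcal/mol or less; where the gap is called in the gas phase, in 143 pairs, the order holds in the conductor-like model of toluene in 134, turns in none and is too close to call in 9; the class's count takes in this pair too.

As for a further pair of this class, carry the gap over from the gas phase to the conductor-like model of toluene unchanged and allow 0.5 kcal/mol, which covers eight cases of ten; a single barrier moves further, though by less than twice as much: 0.3 kcal/mol in the median against 0.2 kcal/mol; what is counted is what the change of medium does to a pair's gap, not the error of the continuum model.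

This pair's own move of the gap, 0.1 kcal/mol, lies within the 0.5 kcal/mol that covers eight cases of ten; the order of the two holds, with the tert-butyl member the lower in the gas phase as in the conductor-like model of toluene.

How often such an estimate holds was counted on some computed cases of the class; for further cases it may hold less often.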